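`CC[C@@]1(C(=O)OC)C[C@@H:4]2[CH:2]=[CH:9][C@H:7]1[N:5]=[N:6]2>>CC[C@@]1(C(=O)OC)C[CH:4]=[CH:2][CH:9]=[CH:7]1.[N:6]#[N:5]`

`COC(=O)[C@@]1(CO)C[C@H:4]2[CH:2]=[CH:9][C@@H:7]1[N:5]=[N:6]2>>COC(=O)[C@@]1(CO)C[CH:4]=[CH:2][CH:9]=[CH:7]1.[N:6]#[N:5]`

Each of the two reactions drawn here, read from left to right, is a retro-Diels-Alder loss of dinitrogen from the bridged adduct of an azine and an alkene or allene.

Same in both: the ethyl member and the hydroxymethyl member share one bicyclic skeleton, with C4 and C7 as the bridgeheads and three two-atom bridges between them. One bridge is N6-N5, drawn double. Another is C9-C2, also drawn double. The third is a methylene, bonded to C4, and a carbon with no hydrogen, bonded to C7. That carbon carries a methyl ester group in both members.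

The bond changes are the same in both. C4-N6 and N5-C7 break, and no new bond joins two separate atoms. N6-N5 ends up as the triple bond of dinitrogen. C4-C2 rises to a double bond, C7-C9 rises to a double bond, and C9-C2 drops to a single bond.

The one change is the second group on the ester-bearing carbon: an ethyl group in the ethyl member, a hydroxymethyl group in the hydroxymethyl member. That carbon stands next to C7, one end of the breaking N5-C7, and none of its own bonds breaks.

Each member gives dinitrogen and a ring of six carbons with two conjugated double bonds. The methylene and the carbon bearing both groups stay in that ring.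

Two barriers that lie 1.0 kcal/mol or less apart count as too close to call; the geometries come from B3LYP-D3(BJ)/def2-SVP for both levels; every barrier below is an electronic energy in the gas phase; both members' barriers are counted from the reactant at its lowest located minimum.

The ethyl member comes to a barrier of 7.1 kcal/mol at B3LYP-D3(BJ)/def2-SVP, the hydroxymethyl member to one of 8.2 kcal/mol: the two lie 1.1 kcal/mol apart, and the ethyl member has the lower barrier.

At ωB97M-V/def2-TZVP the barrier is 10.5 kcal/mol for the ethyl member and 11.7 kcal/mol for the hydroxymethyl member; between the two lies a gap of 1.2 kcal/mol, the ethyl member being the lower.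

Set against B3LYP-D3(BJ)/def2-SVP, ωB97M-V/def2-TZVP moves the ethyl member's barrier by +3.4 kcal/mol and the hydroxymethyl member's by +3.5 kcal/mol: the gap (the hydroxymethyl member's barrier less the ethyl member's) goes from +1.1 kcal/mol to +1.2 kcal/mol and so moves by 0.1 kcal/mol.

Taking the counted pairs of the class together, 416 pairs of 385 reactions, a barrier's move has a median size of 3.4 kcal/mol, a gap's move one of 0.2 kcal/mol, and eight of ten gaps move by no more than 0.4 kcal/mol; where the gap is called at B3LYP-D3(BJ)/def2-SVP, in 71 pairs, the order holds at ωB97M-V/def2-TZVP in 56, turns in none and is too close to call in 15; this pair is among those counted.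

For a further pair of this class, the gap at B3LYP-D3(BJ)/def2-SVP carries over to ωB97M-V/def2-TZVP as it is, within 0.4 kcal/mol in eight cases of ten; against a gap's 0.2 kcal/mol, a barrier's own median move is 3.4 kcal/mol: twice as much or more; how true either level is lies outside these numbers.

Worked on this pair: a move of 0.1 kcal/mol, within the allowance of 0.4 kcal/mol; the pair's order holds: the ethyl member has the lower barrier at B3LYP-D3(BJ)/def2-SVP and at ωB97M-V/def2-TZVP.

How often such an estimate holds was counted on some computed cases of the class; for further cases it may hold less often.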